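Student: How do I think through this step, `c1c(ccc(c1)CNC(=O)c1cc(S(NC(C)(C)C)(=O)=O)[c:1]c(c1O)OC[CH:7]=[CH2:3])F>>c1(c(C(=O)NCc2ccc(cc2)F)cc(S(=O)(NC(C)(C)C)=O)[c:1]2[C@@H:7]([CH2:3])COc21)O`?

Tutor: Begin with the neighbours of the reacting atoms. C1 is a ring carbon that bears no hydrogen and carries the unpaired electron. On one side of it stands the ring carbon bearing the tert-butyl sulfonamide group, and on the other the ring carbon bearing the ether oxygen of the allyl group. That second carbon has the hydroxyl-bearing ring carbon as its next neighbour. C7 is the inner alkene carbon: it is joined to the methylene group on the ether oxygen and double-bonded to C3, the terminal methylene carbon.

Now set the two sides of the drawing against each other. The new bond C7-C1 forms, and no bond breaks. C3-C7 falls to a single bond, and in the product C3 is a methylene radical attached to C7, which has become a ring atom.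

The step is a closure of a five-membered ring by an aryl radical at an allyl group.

Two questions come next. How long is the forming bond at the transition state, and how far has the alkene bond stretched there? The optimised transition state has C7-C1 of length 2.35 Å in the transition state, and the product has a C7-C1 distance of 1.53 Å at the product end of the path. For the alkene bond, the calculation places C3-C7 at 1.32 Å at the path's reactant end, C3-C7 at 1.34 Å at the saddle and C3-C7 at 1.49 Å at the product end.

How high is the climb to that transition state, and how much energy separates the two sides? A word on the energies: the measure is gas-phase electronic energy, from the starting minimum. Structures and energies were obtained with the neural network potential OrbMol v2. The ring closure has a barrier of 1.2 kcal/mol. The step comes out with a -34.1 kcal/mol reaction energy, from the first minimum to the last. A single starting conformer lies behind the barrier. The potential stands in for ωB97M-V with def2-TZVPD.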